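Student: How high is the barrier when `CN1C[C@H]1CO` expels dihydrogen, and what does the transition state look like?

Tutor: Let me begin with a forecaster who saw only the structures. The forecaster thought at once of two hydrogens leaving saturated carbons as a pair. It reasoned that nothing in the molecule would prepare the electrons for such a change. Here is what the drawing itself tells us. The labelled reaction is `OC[C@@H:5]1C[N:6]1[CH3:4]>>OC[C:5]1=[N+:6]([CH2-:4])C1.[H][H]`. H4 sits on the methyl carbon C4, and H5 sits on the ring carbon C5. Both carbons are bonded to N6, which belongs to the three-membered ring. C4-H4 breaks, C5-H5 breaks, and H4-H5 forms. The reacting atoms C4, H4, H5, C5 and N6 make up a ring of five atoms at the transition state. The products are `[H][H]` and `[CH2-:4][N+:6]1=[C:5](CO)C1`, in which N6 carries a formal positive charge and C4 a formal negative charge, and C5 is drawn with a double bond to N6 inside the small ring.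

From there the forecaster reasoned that both bonds from carbon to hydrogen would have to be stretched a long way before the new bond between the hydrogens could give anything back. It therefore expected a very large barrier. The forecaster judged that the charged product with its double bond in the small ring would lie high in energy. It expected the transition state to stand close to the product side for that reason. The forecaster pictured C5-H5 as much stretched there, and it expected H4-H5 to be near its final length.

Now to the geometry that the calculation gives. The starting molecule has a C4-H4 distance of 1.11 Å at the reactant end of the path and a C5-H5 distance of 1.10 Å. The saddle point shows H4-H5 at 0.89 Å and C4-H4 at 1.94 Å and C5-H5 at 1.73 Å at the transition state. For the free dihydrogen the calculation gives an H4-H5 distance of 0.77 Å at the product end of the path.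

How far has each bond changed at that point? A word on the quantities: the charges are IAO charges and the bond orders are of Wiberg's kind, in the IAO basis, at B3LYP-D3(BJ)/def2-SVP. By that measure the calculation finds H4-H5 with a bond order of 0.69 at the transition state and C4-H4 with a bond order of 0.23, and beside them C5-H5 with a bond order of 0.26. For the link from the methyl carbon to nitrogen it finds C4-N6 with a bond order of 1.38. Expressed as progress, on average the three forming and breaking bonds stand at 73% of their change in bond order. The calculation also gives a synchronicity of 0.98 at the transition state, and along the path the bonds change in one stage.

The forecaster spoke of hydrogens with some charge character, so you may ask what the charges on them are. On H4 the calculation gives a charge of 0.10 e on H4 at the reactant end of the path and then a charge of -0.07 e on H4 at the transition state. On H5 it gives a charge of 0.12 e on H5 at the reactant end of the path and then a charge of -0.01 e on H5 at the transition state.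

Only now do we need energies, and a convention comes with them: unless something else is named, an energy here is an electronic energy at ωB97M-V/def2-TZVP on geometries from B3LYP-D3(BJ)/def2-SVP in the gas phase, and a barrier is counted from the minimum at the reactant end of the path. For the step the calculation gives a barrier of 92.3 kcal/mol in electronic energy above the minimum at the reactant end of the path at ωB97M-V/def2-TZVP//B3LYP-D3(BJ)/def2-SVP in the gas phase. For the whole change it gives a reaction energy of 79.7 kcal/mol in electronic energy between the minima at the two ends of the path at ωB97M-V/def2-TZVP//B3LYP-D3(BJ)/def2-SVP in the gas phase.

That leaves the guesses, one at a time. On the height of the climb, the blind forecast of 105.0 kcal/mol for the barrier in electronic energy above the minimum at the reactant end of the path at ωB97M-V/def2-TZVP//B3LYP-D3(BJ)/def2-SVP in the gas phase came out 12.7 kcal/mol too high. On where the saddle point stands along the path, the blind forecast that the transition state would be late holds: the transition state is late. On the new bond between the two hydrogens, the blind forecast of 0.95 Å for H4-H5 at the transition state came out 0.06 Å too long, which counts as a hit. On the bond at the ring carbon, the forecast of 1.55 Å for C5-H5 came out 0.18 Å too short.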